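Let us put the step on the board as drawn: `Cc1nc(C)c(CNc2c[c:5]([Cl:9])nc3ccnn23)s1.Fc1cc[c:3]([O-:1])cc1>>Cc1nc(C)c(CNc2c[c:5]([O:1][c:3]3ccc(F)cc3)nc3ccnn23)s1.[Cl-:9]`.

The forecaster reasoned that the fused ring system should be electron-poor. It thought the bridgehead nitrogen and the adjacent imine-like nitrogen could both carry negative charge, but was mistaken about the bridgehead nitrogen, which is pyrrole-like and cannot take up the charge by resonance. It also thought the secondary amino group on the same six-membered ring would donate its lone pair into the ring and lower the electrophilicity of C5. The forecaster judged the 4-fluorophenoxide a moderate nucleophile, with a charge that should be well delocalised and a fluorine that should barely change matters.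

The forecaster reasoned that chloride should be a good leaving group in the gas phase and that the overall process should not be strongly driven. The forecaster pictured considerable carbon-oxygen bond formation at the transition state. It expected clear stretching of C5-Cl9 to go with that.

For the barrier the forecaster reasoned that in the gas phase the anion would sit in a deep well, held by the amine hydrogen and by contacts with ring hydrogens. It argued that much of this stabilisation would be given up as the oxygen came over to C5, though part of the hold by the amine hydrogen might remain. The forecaster concluded that this cost and the deactivated ring should both add to the barrier.

Back to the drawing: C5-O1 forms, C5-Cl9 breaks, and Cl9 leaves as chloride. As drawn, the step is an attack of an anionic nucleophile at an aromatic carbon that bears a halogen. The geometries and energies come from OrbMol v2, a neural network potential. For what follows, values are gas-phase free energy (low modes after Grimme, 1 atm and 298 K), measured from the two partners' complex.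

Across the drawing we note a reaction energy of -26.8 kcal/mol from start to end of the path, with the products still together as one complex. At this level, and from complex to complex, the step is more strongly driven than the forecaster expected. For the height of the step we write down an 18.4 kcal/mol barrier. The blind forecast of 22.0 kcal/mol for the barrier was 3.6 kcal/mol too high. A single conformer and arrangement of the partners was followed, and a lower one is not ruled out.

Now the saddle point itself, and a word on our gauges: GFN2-xTB gave both the charges and the Wiberg bond orders. The substrate has taken up electron density at the transition state, and the 4-fluorophenoxide has given up electron density at the saddle point. The saddle point carries a bond order of 0.56 for C5-O1 in the transition state and a bond order of 0.87 for C5-Cl9. On the side of the 4-fluorophenoxide we find a bond order of 1.17 for C3-O1.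

We come to the lengths. On the oxygen side, the optimised structure at the saddle point has a C5-O1 distance of 1.70 Å at the transition state. The forecast of 1.85 Å for C5-O1 came out 0.15 Å too long. In the product we see C5-O1 measuring 1.36 Å at the path's product end. On the chlorine side, the reactant has C5-Cl9 of length 1.75 Å in the path's first minimum. At the saddle point we read C5-Cl9 measuring 1.81 Å in the transition state. The forecast of 2.08 Å for C5-Cl9 turned out 0.27 Å too long. The potential stands in for ωB97M-V/def2-TZVPD. The energy of the saddle point was lowered by three tenths of a kcal/mol, a shift fitted to DFT on similar steps.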